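In `C[N-:9][N+:5]#[C:7]C(F)(F)F.CC(=O)O[C:4]1=[CH:6]CCC1>>CC(=O)O[C@@:4]12CCC[C@@H:6]1[C:7](C(F)(F)F)=[N:5][N:9]2C` two bonds have to be made and none is broken outright: C7-C6 forms and N9-C4 forms. Every atom of the two reactants reappears in the single product. The partner written on the left is a nitrile imine, a chain of three atoms. Its one end is N9, which bears the methyl group and a formal negative charge. Its middle atom is N5, which bears a formal positive charge. Its other end is C7, which bears the trifluoromethyl group and is joined to N5 by a triple bond as drawn. The second partner is a cyclopentene, a ring of five carbons with one double bond, and C4 and C6 are the two ends of that double bond. C4 carries the acetoxy group through its oxygen, and C6 carries one hydrogen. The two ends of the chain meet the two ends of the double bond, so a new ring closes. C7 pairs with C6 and N9 pairs with C4, which places the methyl-bearing nitrogen on the acetoxy-bearing carbon. C7-N5 drops to a double bond, and C6-C4 drops to a single bond. The link between N9 and N5 is drawn single on both sides of the arrow, and the product bears no formal charges. The new ring as drawn has five members, a pyrazoline ring, and it shares the C6-C4 edge with the old ring of carbons, so the product is a fused bicycle. C4 now has four neighbours other than hydrogen: the acetoxy oxygen, N9, C6 and a ring methylene. Both new bonds arise in the same step, and at the saddle point the reacting atoms form a ring of five atoms. How high is the barrier to this saddle point?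

Each number in a solvent rests on single points at the gas-phase geometries, in electronic energy at B3LYP-D3(BJ)/def2-SVP, and is set against the gas phase; the barrier is counted from the complex of the two partners; up to 0.5 kcal/mol counts as about the same. The calculation finds a barrier of 9.5 kcal/mol in the gas phase for this step. The ring at this saddle point contains C4, C6, C7, N5 and N9. In acetonitrile the conductor-like model lowers the barrier by 0.7 kcal/mol and SMD lowers it by 0.7 kcal/mol. In toluene the conductor-like model lowers the barrier by 0.3 kcal/mol and SMD lowers it by 0.3 kcal/mol: both count as about the same as in the gas phase. Between the two solvents in the conductor-like model the barrier differs by 0.4 kcal/mol, which counts as about the same. Charges are IAO charges. The labelled atoms are N9, N5 and C7 of the nitrile imine and C4 and C6 of the ring double bond; at them C7-C6 and N9-C4 form, C7-N5 drops to a double bond, C6-C4 drops to a single bond, and N9-N5 is drawn single on both sides. The labelled atoms bear 0.19 e less charge, whatever its sign, at the transition state than at the reactant end of the path. Take 100 steps computed alike whose labelled atoms bear over 0.10 e less charge, signs aside, at the transition state: acetonitrile in the conductor-like model lowers the barrier in 31 of them, leaves it about the same in 36 and raises it in 33; this step is among the 31 with the lower barrier; in SMD acetonitrile lowers this step's barrier.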